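`O=Cc1ccc([C:8]#[N+:6][S-:2])cc1.Br[C:7]#[CH:1]>>O=Cc1ccc(-[c:8]2[n:6][s:2][c:7](Br)[cH:1]2)cc1`

`COCc1ccc([C:8]#[N+:6][S-:2])cc1.Br[C:7]#[CH:1]>>COCc1ccc(-[c:8]2[n:6][s:2][c:7](Br)[cH:1]2)cc1`

One class holds both reactions shown: taken from left to right as drawn, either one is a 1,3-dipolar cycloaddition of a nitrile sulfide to an alkyne.

The formyl member and the methoxymethyl member differ in one group: the formyl group on the benzene ring of the one is a methoxymethyl group on the benzene ring of the other. In each member the left-hand side holds two molecules. One is an aryl nitrile sulfide, a chain of C8, N6 and S2 with a triple bond between C8 and N6, a formal positive charge on N6 and a formal negative charge on S2; C8 is bonded to the benzene ring. The other is bromoethyne, with a triple bond between C1 and C7, hydrogen on C1 and bromine on C7. The right-hand side holds one molecule, an isothiazole with an aryl substituent. Its ring has five atoms: three carbons, one nitrogen and one sulfur. Two bonds are new on that side: C8-C1 forms and S2-C7 forms, and these close the ring. The triple bonds between C8 and N6 and between C1 and C7 are gone: on the right-hand side each of these pairs of atoms is joined by a ring bond. The formal charges are gone as well. The changed group sits on the benzene ring carbon para to the ring carbon bonded to C8, on both sides of each member. That place is on no atom whose bonds change and next to none.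

The four numbers rest on the structures optimised in the gas phase; the four reaction energies are electronic energies, computed at B3LYP-D3(BJ)/def2-SVP; which member has the lower, that is the more negative, reaction energy is said only for differences above 1.0 kcal/mol; a reaction energy is, for both members, the difference between the separate, relaxed molecules of the two sides, left-hand side subtracted from right-hand side. Taken in the gas phase, the reaction energy is -84.8 kcal/mol in the formyl member's case and -83.9 kcal/mol in the methoxymethyl member's; the two differ by 0.9 kcal/mol: too close to call. In a conductor-like polarizable continuum model of toluene the reaction energy of the formyl member is -83.2 kcal/mol and that of the methoxymethyl member -82.0 kcal/mol: a difference of 1.2 kcal/mol, and the formyl member lies lower. The difference, the methoxymethyl member's reaction energy less the formyl member's, is itself a reaction energy: that of a formal exchange, the methoxymethyl member's reaction run forwards and the formyl member's run backwards. The shifts from the gas phase to the conductor-like model of toluene are +1.6 kcal/mol (the formyl member) and +1.9 kcal/mol (the methoxymethyl member): the difference goes from +0.9 kcal/mol to +1.2 kcal/mol, a change of 0.3 kcal/mol. The count for this class covers 363 pairs built from 281 reactions: the median sizes are 1.8 kcal/mol for the shift of a reaction energy and 0.2 kcal/mol for the change of a difference; in eight pairs out of ten the change stays at 0.6 kcal/mol or less; 186 pairs can be ranked in the gas phase, and in the conductor-like model of toluene the ranking is unchanged in 176, reversed in none and lost, as too close, in 10; this pair is one of the pairs counted for the class. For one more pair from the class, the difference in the conductor-like model of toluene can be put equal to the one in the gas phase, a rule that is off by 0.6 kcal/mol or less eight times out of ten; in 176 of the 186 ranked pairs the lower member stays the same; single reaction energies are shifted at least twice as much, 1.8 kcal/mol against 0.2 kcal/mol in the median; the accuracy of the continuum model is not what these counts test. Held against that rule, this pair's difference changes by 0.3 kcal/mol, within the rule's 0.6 kcal/mol; no ranking can be given in the gas phase; in the conductor-like model of toluene the formyl member is the lower.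

How often such an estimate holds was counted on some computed cases of the class; for further cases it may hold less often.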